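The forecaster could see the two structures, which bonds change, the level and the medium; it could see no number of the calculation. So start where it started, with the drawing.

The step as drawn: `C/[CH:4]=[CH:6]\[CH:8]=[CH2:1].C/[N:3]=[CH:9]/C1CC1>>C[C@H:4]1[CH:6]=[CH:8][CH2:1][N:3](C)[C@H:9]1C1CC1`. The step drawn here, read from left to right, is a hetero-Diels-Alder reaction of a diene with a heterodienophile. Partner A is `[CH2:1]=[CH:8]/[CH:6]=[CH:4]\C`, which bears C1, C4, C6 and C8, and partner B is `C/[N:3]=[CH:9]/C1CC1`, which bears N3 and C9.

Reading the drawing: C4 carries a methyl group, C9 a cyclopropyl group and N3 a methyl group. C4-C9 and C1-N3 form and close a six-membered ring, which holds C4, C6, C8, C1, N3 and C9. C9-N3, C4-C6 and C8-C1 each drop to a single bond, and C6-C8 rises to a double bond.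

The forecaster reasoned that neither partner carried an activating group, so the frontier-orbital gap should be large and the barrier should stand above those of activated cases. It also reasoned that the methyl group on C4 would have to point inward in the reactive shape of the diene, and that this would add to the barrier. The forecaster concluded on a single figure for the activation enthalpy from those two points.

For the forming bonds, the forecaster argued that the carbon end of the carbon-nitrogen double bond would be the electrophilic site and would engage the diene first. C4-C9 should therefore be the shorter bond at the transition state, and C1-N3 should remain the longer one. The forecaster judged that such a barrier on a moderately exothermic step would put the transition state midway, so it concluded that the position was central.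

Now the calculation. Here the level is PBE0-D3(BJ)/def2-TZVP//B3LYP-D3(BJ)/def2-SVP in the gas phase, energies are told in enthalpy and a barrier is measured from the separated molecules, save where something else is named.

How high is the climb? Begin with what each partner pays: the 25.9 kcal/mol of electronic energy to distort partner A, the 6.9 kcal/mol of electronic energy to distort partner B and the electronic interaction energy of -6.8 kcal/mol between them add up to the barrier of 26.0 kcal/mol in electronic energy above the separated molecules at B3LYP-D3(BJ)/def2-SVP in the gas phase. The figure to compare comes out as a barrier of 28.6 kcal/mol in enthalpy above the separated molecules at PBE0-D3(BJ)/def2-TZVP//B3LYP-D3(BJ)/def2-SVP in the gas phase. The blind forecast of 29.0 kcal/mol for the barrier in enthalpy above the separated molecules at PBE0-D3(BJ)/def2-TZVP//B3LYP-D3(BJ)/def2-SVP in the gas phase lies 0.4 kcal/mol over the calculated value and counts as a hit. The whole step, start to end, comes with a reaction energy of -29.1 kcal/mol in enthalpy between the separate, relaxed molecules of the two sides at PBE0-D3(BJ)/def2-TZVP//B3LYP-D3(BJ)/def2-SVP in the gas phase.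

Next, the geometry of the saddle point. The optimised structure has C4-C9 at 2.82 Å at the transition state. The forecast of 2.15 Å for C4-C9 is 0.67 Å shorter than the calculated value. The other forming bond stands at C1-N3 at 1.79 Å. The forecast of 2.35 Å for C1-N3 is 0.56 Å longer than the calculated value. For scale, the product has C4-C9 at 1.55 Å at the product end of the path and C1-N3 at 1.46 Å.

On the orbitals, the gap from the HOMO of partner A to the LUMO of partner B at B3LYP-D3(BJ)/def2-SVP, 6.3 eV, is larger than the gap from the HOMO of partner B to the LUMO of partner A at B3LYP-D3(BJ)/def2-SVP, 5.9 eV.

Bond orders are Wiberg bond orders in the IAO basis and charges are IAO charges, at B3LYP-D3(BJ)/def2-SVP. Charge moves across the pair: partner B has given up 0.10 e of charge at the transition state, and partner A has taken up 0.10 e of charge at the transition state. Atom by atom, the path starts from N3 with a charge of -0.27 e at the reactant end of the path and reaches N3 with a charge of -0.17 e at the transition state. The other end of that bond pairs C1 with a charge of -0.29 e at the reactant end of the path with C1 with a charge of -0.15 e at the transition state.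

How far have the bonds come? The transition state has a C4-C9 bond order of 0.19 and a C1-N3 bond order of 0.58. Across the diene, the same structure shows a C6-C8 bond order of 1.34, a C4-C6 bond order of 1.59 and a C8-C1 bond order of 1.32. The old carbon-nitrogen double bond stands at a C9-N3 bond order of 1.55. Along the path the bonds change in one stage, and C1-N3 is further along than C4-C9 at the transition state. C4-C9 has made 19% of its change in bond order at the transition state, and C1-N3 has made 58% of its change in bond order. The two forming bonds have made 39% of their change in bond order on average. The blind forecast that the transition state would be central does not hold: the transition state is early.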